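Let us begin with the bonds, and you can tick them off on the labelled reaction `[H]/N=C1/C=C[CH2:3][O:6]1>>[H][H].[NH-]C1=CC=[C:3]=[O+:6]1`. C3 carries two hydrogens, H3a and H3b. The bond C3-H3a breaks, and the bond C3-H3b breaks as well. The new bond H3a-H3b forms, and the two hydrogens leave as `[H][H]`. That is the whole list of bonds made and broken as drawn: one forms, two break.

What do you start from? The reactant `[H]/N=C1/C=C[CH2:3][O:6]1` is a five-membered ring that holds O6, and C3 is the methylene carbon bonded to that oxygen. On the other side of O6 sits the carbon that bears the imine group outside the ring. What is left once the hydrogens are gone? The ring product `[NH-]C1=CC=[C:3]=[O+:6]1` is drawn with a positive formal charge on O6 and a negative one on the nitrogen. In the drawing, C3-O6 rises to a double bond, as do both carbon-carbon single bonds of the ring, while the double bond between those and the imine double bond drop to single bonds, and C3 keeps no hydrogen at all.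

Which atoms work on each other at the saddle point? C3, H3a and H3b form a three-membered ring of reacting atoms there, and C3-O6, another bond that changes, lies outside it.

Now you need an energy, and an energy needs a convention. Here it is, said once: energies are given in electronic energy at B3LYP-D3(BJ)/def2-SVP in the gas phase, unless something else is named, and a barrier is counted from the minimum at the reactant end of the path. The saddle point and the minima on both sides of it were optimised at that level, and every other level is a single point on those geometries.

So the questions for today are these. How high is the barrier at the geometry's own level? What do the other levels make of the same saddle point? And by how much does each of them differ from the starting value?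

Take the barriers, level by level. For this loss of the two hydrogens from C3, on the geometries optimised at B3LYP-D3(BJ)/def2-SVP, the saddle point's and those of the minima on both sides, the barrier in electronic energy above the minimum at the reactant end of the path in the gas phase comes to 88.2 kcal/mol at B3LYP-D3(BJ)/def2-SVP, 88.6 kcal/mol at B3LYP/def2-SVP, 95.4 kcal/mol at M06-2X/def2-TZVP and 93.6 kcal/mol at ωB97M-V/def2-TZVP.

What about the energy of the step from end to end? The geometry's own level yields a reaction energy in electronic energy between the minima at the two ends of the path at B3LYP-D3(BJ)/def2-SVP in the gas phase that comes to 83.0 kcal/mol. With the dispersion term left out you get a reaction energy in electronic energy between the minima at the two ends of the path at B3LYP/def2-SVP//B3LYP-D3(BJ)/def2-SVP in the gas phase that comes to 82.4 kcal/mol. Next in line comes a reaction energy in electronic energy between the minima at the two ends of the path at M06-2X/def2-TZVP//B3LYP-D3(BJ)/def2-SVP in the gas phase that comes to 83.1 kcal/mol. The last of the four levels has a reaction energy in electronic energy between the minima at the two ends of the path at ωB97M-V/def2-TZVP//B3LYP-D3(BJ)/def2-SVP in the gas phase that comes to 81.2 kcal/mol.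

Now the shifts of the barrier, in the same order of levels. What does the dispersion term do? As computed, at B3LYP-D3(BJ)/def2-SVP, in electronic energy, the D3(BJ) dispersion term moves the barrier, counted from the minimum at the reactant end of the path, by 0.4 kcal/mol, which counts as about the same. Then come the two levels with the other basis set. Set against B3LYP-D3(BJ)/def2-SVP, M06-2X/def2-TZVP//B3LYP-D3(BJ)/def2-SVP raises the barrier, counted from the minimum at the reactant end of the path, by 7.1 kcal/mol, both in electronic energy in the gas phase. Set against B3LYP-D3(BJ)/def2-SVP, ωB97M-V/def2-TZVP//B3LYP-D3(BJ)/def2-SVP raises the barrier, counted from the minimum at the reactant end of the path, by 5.3 kcal/mol, both in electronic energy in the gas phase.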